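`CC(=O)OCc1cccc(-[n:6]2[n:9][c:4](C)[o:7][c:5]2=O)c1`

Five atoms make up the heterocycle of this reactant, and its substituents can be read straight from the drawing. A benzene ring stands on N6, a methyl group stands on C4, and a carbonyl oxygen stands on C5: `CC(=O)OCc1cccc(-[n:6]2[n:9][c:4](C)[o:7][c:5]2=O)c1>>CC(=O)OCc1cccc([N-:6][N+:9]#[C:4]C)c1.O=[C:5]=[O:7]`

The step drawn here, read from left to right, is a loss of carbon dioxide from a 1,3,4-oxadiazol-2(3H)-one to a nitrile imine.

How are the ring atoms joined? The ring runs from N6 to N9, on to C4 and O7, then to C5 and back to N6. N6 carries the benzene ring, and N9 carries no substituent. C4 stands between N9 and O7 and holds the methyl group. C5 stands between O7 and N6, and its carbonyl oxygen is outside the ring.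

What else does the molecule carry? The benzene ring bears, meta to N6, a methylene group that links it to the oxygen of an acetate ester. The methyl group, the benzene ring and the ester group all pass into the product as drawn, each with the same bonds.

Which bonds break? Two ring bonds break: C4-O7 and N6-C5. This divides the ring into two fragments. One holds C5, O7 and the carbonyl oxygen. The other holds N6, N9 and C4, with the benzene ring and the methyl group still attached.

What is new in the products? In `O=[C:5]=[O:7]`, C5-O7 rises to a double bond, and C5 now bears two double bonds to oxygen. In `C[C:4]#[N+:9][N-:6]c1cccc(COC(C)=O)c1`, C4-N9 is drawn as a triple bond, N9 bears a formal positive charge, and N6 bears a formal negative charge.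

In this class one molecule passes through the saddle point; level, geometries and harmonic frequencies: B3LYP-D3(BJ)/def2-SVP, gas phase; both barriers count from the reactant at its lowest located minimum.

Added here is the change in zero-point energy, the energy that a molecule's vibrations keep even at absolute zero.

In electronic energy 53.3 kcal/mol, with zero-point energy 49.8 kcal/mol: this reaction's correction comes to -3.5 kcal/mol.

Four in five of 83 counted reactions of the class show a correction from -3.6 kcal/mol to -3.0 kcal/mol, median -3.3 kcal/mol.

For a further reaction of the class: its electronic barrier less 3.3 kcal/mol, margin 0.3 kcal/mol: enough in at least four of five counted reactions.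

Here: 53.3 kcal/mol less 3.3 kcal/mol leaves 50.0 kcal/mol, against 49.8 kcal/mol computed: 0.2 kcal/mol apart, inside the margin.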